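Trust only what the drawing shows, so start at the reactant end of the path, where no bond has yet changed. The reaction as drawn is `[CH:3]#[N+:1][CH2-:4].C[C:2]#[C:6]c1ccc(C#N)cc1>>C[C:2]1=[C:6](c2ccc(C#N)cc2)[CH:3]=[N:1][CH2:4]1`. Two molecules stand on the left. In `[CH:3]#[N+:1][CH2-:4]`, N1 carries the positive charge and sits between C3 and C4; C3 holds one hydrogen and is triple-bonded to N1, and C4 is a methylene end with the negative charge. In `C[C:2]#[C:6]c1ccc(C#N)cc1`, C2 and C6 share a triple bond; C2 bears a methyl group and C6 a benzene ring with a cyano group on it. As drawn, from left to right, this step is a 1,3-dipolar cycloaddition of a nitrile ylide to an alkyne.

Two bonds form: C3-C6 and C4-C2. Check that against the right-hand side: `C[C:2]1=[C:6](c2ccc(C#N)cc2)[CH:3]=[N:1][CH2:4]1` holds a five-membered ring. Its ring atoms are N1, C3, C6, C2 and C4, and C2 and C6 now share a double bond, as do N1 and C3. Count the hydrogens as well: C3 still holds one and C4 still two. The methyl group ends up on the ring carbon joined to C4, the benzene ring on the one joined to C3. The cyano group is drawn alike on both sides.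

A sceptic wants the terms of each number settled at the start. Barriers are counted from the complex of the two partners; unless something else is named they are given in electronic energy, in the gas phase, at B3LYP-D3(BJ)/def2-SVP. Bond orders are Wiberg bond orders in the IAO basis.

Now the two forming bonds, C3-C6 and C4-C2: how long are they on the climb, and how high is the energy there? 25% into the stretch of the path in which the bonds change, the electronic energy at B3LYP-D3(BJ)/def2-SVP in the gas phase stands at 13.7 kcal/mol above the complex of the two partners; C3-C6 is 2.53 Å long (bond order 0.16), C4-C2 is 2.38 Å long (0.23). And where does the transition state lie? The transition state comes at 26% of the stretch of the path in which the bonds change. How high is it? The calculation gives a barrier of 13.7 kcal/mol in electronic energy above the complex of the two partners at B3LYP-D3(BJ)/def2-SVP in the gas phase. Beside it stands a barrier of 14.8 kcal/mol in electronic energy above the complex of the two partners at ωB97M-V/def2-TZVP//B3LYP-D3(BJ)/def2-SVP in the gas phase. How far have the bond changes come at that saddle point? Judged by how far the bond changes have come at the transition state, 20% on average (under 40% early, over 60% late), the transition state is early; the per cent of the stretch says where it lies on the way, which is another measure. Along the path the bonds change in one stage.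

Back to the atoms: C3 is the carbon that holds the hydrogen, C6 the one that bears the benzene ring, C4 the methylene end and C2 the one with the methyl group. What has become of C3-C6 and C4-C2 down the path? 97% into the stretch of the path in which the bonds change, the electronic energy at B3LYP-D3(BJ)/def2-SVP in the gas phase stands at 62.8 kcal/mol below the complex of the two partners; C3-C6 is 1.65 Å long (bond order 0.97), C4-C2 is 1.56 Å long (0.98). At 97% of that stretch the path is not yet at its end: the energy there lies 20.8 kcal/mol above the minimum at the product end of the path. The step carries a -83.6 kcal/mol reaction energy in electronic energy between the minima at the two ends of the path at B3LYP-D3(BJ)/def2-SVP in the gas phase.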